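`[Au+:1]<-1(<-[C:7](c2c([NH2:5])c(cc(-c3cccnc3)c2)NC(C2CCOCC2)=[O:3])#[C:2]1C)<-[P:6](c1ccccc1)(c1ccccc1)c1ccccc1`

Through this step the benzene ring keeps its pyridyl group and its amide, whose carbonyl oxygen O3 sits on a carbon bonded to a tetrahydropyranyl ring; the methyl group stays on C2, H5 stays on N5, and P6 stays on Au1. The step is this: `[Au+:1]<-1(<-[C:7](c2c([NH2:5])c(cc(-c3cccnc3)c2)NC(C2CCOCC2)=[O:3])#[C:2]1C)<-[P:6](c1ccccc1)(c1ccccc1)c1ccccc1>>[Au:1]([C:7]1=[C:2](C)[NH2+:5]c2c1cc(cc2NC(C1CCOCC1)=[O:3])-c1cnccc1)<-[P:6](c1ccccc1)(c1ccccc1)c1ccccc1`. The ligands of Au1 at the start include triphenylphosphine, and the alkyne C7-C2 sits side-on on the same metal. The step is the attack of an ortho heteroatom on an aryl alkyne bound to gold. By the drawing, C2-N5 forms while Au1-C2 breaks, and the new five-membered ring holds C2, C7, N5 and a pair of arene carbons. The neural network potential OrbMol v2 gave coordinates and energies. The system is a cation with one charge, treated without a counterion.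

The forecaster saw the structures, the type of step, the method and a remark on the start, and no number. The forecaster took the gold fragment for a soft, strongly pi-acidic cation that drained electron density from the alkyne and made C2 electrophilic. With the aryl ring on C7 and only a methyl group on C2, attack at C2 was thought to leave gold sliding onto C7 as a sigma vinyl bond. N5 looked a weak nucleophile, an aniline nitrogen held back by the ring and by the amide and pyridyl groups, and the main cost was placed in the geometry of a five-membered endo closure, where the rigid arene had to bend the alkyne substituents and bring the lone pair in at a tight angle. The forecaster therefore expected a moderate barrier, not a nearly free step, with a saddle point fairly early to middling and gold already markedly slipped. For the final form, the forecaster set strong new sigma bonds against a charge resting unsupported on an ammonium-like nitrogen, lost lone-pair conjugation and a proton that had not yet left. Some relief was allowed from O3 accepting a hydrogen bond from the nitrogen hydrogens and from the pyridine ring polarising toward the charge, and the balance was judged modestly exothermic.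

OrbMol v2 approximates ωB97M-V/def2-TZVPD, and a small network trained at that level on similar steps corrected the electronic energies. The electronic energies hold no zero-point energy. The scale is gas-phase electronic energy, from the first minimum. The calculation finds a 13.8 kcal/mol barrier. A single starting conformer lies behind the barrier. The forecast of 16.0 kcal/mol for the barrier lay 2.2 kcal/mol too high. Counted from the start, the final form is 12.6 kcal/mol lower. Against that stands a return barrier of 26.4 kcal/mol. The guess for end minus start, -9.0 kcal/mol, proved 3.6 kcal/mol too high.

The geometry follows. C2-N5 goes from 2.38 Å at the top of the barrier to 1.50 Å in the final form. For C2-N5 at the transition state the guess stood at 2.00 Å, 0.38 Å too short. In the starting form Au1-C2 is 2.32 Å, at the top of the barrier 2.75 Å, in the final form 3.13 Å. For Au1-C2 in the transition state the guess was 2.80 Å, 0.05 Å too long. Au1-C7 passes from 2.28 Å in the starting form to 2.11 Å at the top of the barrier and to 2.06 Å in the final form. In the starting form C7-C2 is 1.23 Å, at the top of the barrier 1.25 Å, in the final form 1.34 Å. The angle Au1-C7-C2 passes from 76° in the starting form to 107° at the top of the barrier and to 133° in the final form. At the top of the barrier the angle P6-Au1-C7 is 169°, in the final form 170°. At the top of the barrier the distance H5···O3 comes to 1.9 Å; it is 2.0 Å in the starting form and 1.7 Å in the final form.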